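What happens in `N#Cc1cccc(/[CH:5]=[CH:4]\[CH2:9][O:3][CH:6]=[CH2:1])c1>>N#Cc1cccc([C@@H:5]([CH2:1][CH:6]=[O:3])[CH:4]=[CH2:9])c1`, and how far does its barrier differ from one surrounding to another?

Start with the bonds: C1-C5 is the new bond, and O3-C9 breaks. Now look at where those atoms sit in the reactant. O3 is an ether oxygen with two carbon arms. On one arm stands C6, which carries a double bond to C1, a terminal methylene. On the other stands C9, a methylene joined to C4, and C4 carries a double bond to C5. C5 bears a hydrogen and the aryl ring, with the cyano group meta to that attachment. Read from end to end, C1, C6, O3, C9, C4 and C5 make one unbroken chain, and C1 and C5 are its two ends. Joining those ends while cutting O3-C9 leaves two fragments of the chain held by the new bond.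

The double bonds have to move as well. C6-O3 rises to a double bond, which turns the vinyl end into an aldehyde, and C1-C6 drops to a single bond. On the other side, C9-C4 rises to a double bond and C4-C5 drops to a single bond, leaving a new terminal alkene at C4 and C9. In the product, C1 is a methylene between C5 and the aldehyde carbon C6. C5, an alkene carbon in the reactant, now carries a hydrogen, the aryl ring, C1 and C4, four different groups, and it is a stereocentre as drawn. No bond of the aryl ring or the cyano group changes. All of these changes belong to the same step, with one transition state between reactant and product. At that transition state the reacting atoms form a ring of six atoms, in the shape of a boat. How high does that saddle point stand?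

Each number in a solvent rests on single points at the gas-phase geometries, in electronic energy at B3LYP-D3(BJ)/def2-SVP, and is set against the gas phase; the barrier is counted from the minimum at the reactant end of the path; up to 0.5 kcal/mol counts as about the same. In the calculation, the step from the ether to the aldehyde has a barrier of 33.4 kcal/mol in the gas phase. Acetonitrile lowers the barrier by 1.1 kcal/mol in the conductor-like model and lowers it by 0.7 kcal/mol in SMD. Toluene lowers the barrier by 0.5 kcal/mol in the conductor-like model and lowers it by 0.3 kcal/mol in SMD: both count as about the same as in the gas phase. In the conductor-like model the barrier comes out 0.6 kcal/mol lower in acetonitrile than in toluene. Charges are IAO charges. The labelled atoms are C1, C6, O3, C9, C4 and C5 of the chain as drawn, where C1-C5 forms, O3-C9 breaks, C6-O3 and C9-C4 rise to double bonds, and C1-C6 and C4-C5 drop to single bonds. At the transition state the labelled atoms bear 0.16 e more charge, signs aside, than at the reactant end of the path. Of every 100 steps computed alike whose labelled atoms bear over 0.10 e more charge, signs aside, at the transition state, acetonitrile in the conductor-like model lowers the barrier in 64, leaves it about the same in 21 and raises it in 15: this step is one of the 64 with the lower barrier; in SMD acetonitrile lowers this step's barrier.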